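`C1COC([C:9]2=[CH:2][CH2:8][S:5][CH:3]=[CH:4]2)O1`

You have a six-membered ring in front of you, and it holds one sulfur atom, S5. On one side of S5 sits C8, a saturated methylene carbon; on the other side sits C3, which carries a double bond to C4. C8 is joined to C2, and C2 has a double bond to C9. C9 links C2 and C4 and bears a five-membered ring with two oxygen atoms, attached through the carbon between those oxygens.

Here is the step as drawn: `C1COC([C:9]2=[CH:2][CH2:8][S:5][CH:3]=[CH:4]2)O1>>C1COC(/[C:9](=[CH:4]/[CH:3]=[S:5])[CH:2]=[CH2:8])O1`.

As drawn, from left to right, this step is a six-electron ring opening of a 2H-thiopyran, in which the bond from sulfur to the saturated ring carbon breaks, to an open-chain thiocarbonyl compound with a cis middle double bond.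

Set the two sides against each other and you can read off the drawn changes. S5-C8 breaks. C8-C2 rises to a double bond, C9-C4 rises to a double bond, and S5-C3 rises to a double bond. C2-C9 drops to a single bond, and C4-C3 drops to a single bond.

What would you expect from these structures alone? The forecaster reasoned that six atoms and three electron pairs make one cyclic transition state. The opening should then be one concerted event without an intermediate. The forecaster assumed no split into a bond-breaking phase and a bond-shifting phase.

The forecaster judged a thiocarbonyl pi bond to be weak beside the sulfur-carbon sigma bond that it replaces. It concluded that the open chain would lie clearly above the ring in energy. The transition state should then resemble the open chain more than the ring, and it should be late.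

The forecaster thought that the long weak bond to sulfur would ease the opening. The poor thiocarbonyl group should still keep the barrier up. The forecaster expected the acetal on C9 to leave the barrier close to that of the bare ring.

Now follow the path. The level is B3LYP-D3(BJ)/def2-SVP in the gas phase, the energies are given in electronic energy and a barrier is counted from the minimum at the reactant end of the path, unless something else is named. Bond orders are Wiberg bond orders in the IAO basis and charges are IAO charges.

Keep your eye on S5-C8: once 24% of the stretch of the path in which the bonds change lies behind, the electronic energy at B3LYP-D3(BJ)/def2-SVP in the gas phase has come to 16.1 kcal/mol above the minimum at the reactant end of the path; S5-C8 measures 2.20 Å (bond order 0.81). Where does the transition state lie? The transition state lies at 67% of the stretch of the path in which the bonds change. Stay with S5-C8 there: once 67% of the stretch of the path in which the bonds change lies behind, the electronic energy at B3LYP-D3(BJ)/def2-SVP in the gas phase has come to 24.6 kcal/mol above the minimum at the reactant end of the path; S5-C8 measures 2.62 Å (bond order 0.31).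

From the point at 67% of that stretch the energy has 3.4 kcal/mol yet to fall to the minimum at the product end of the path. The calculation gives a reaction energy that comes to 21.2 kcal/mol between the minima at the two ends of the path, in electronic energy at B3LYP-D3(BJ)/def2-SVP in the gas phase.

How high is the climb? The calculation arrives at a barrier that comes to 32.3 kcal/mol above the minimum at the reactant end of the path, in electronic energy at ωB97M-V/def2-TZVP//B3LYP-D3(BJ)/def2-SVP in the gas phase. The path's own profile has a barrier that comes to 24.6 kcal/mol above the minimum at the reactant end of the path, in electronic energy at B3LYP-D3(BJ)/def2-SVP in the gas phase. The blind forecast of 30.0 kcal/mol for the barrier in electronic energy above the minimum at the reactant end of the path at B3LYP-D3(BJ)/def2-SVP in the gas phase lies 5.4 kcal/mol over the calculated value.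

How far along is the breaking bond at the transition state? The blind forecast that the transition state would be late holds: early or late is judged here by the bond order: the breaking bond has come 75% of its way at the transition state (early under 40%, late over 60%), which makes it late; the place on the way, in per cent of the stretch, is a second measure.

And the shape of the whole path? The blind forecast that the path would run in one stage holds: the path runs in one stage.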